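The bonds to make and to change can be read off the drawing, `[CH:5]#[N+:8][NH-:2].C1CC([CH:9]=[CH2:6])C1>>C1CC([C@@H:9]2[NH:2][N:8]=[CH:5][CH2:6]2)C1`: C5-C6 and N2-C9 form, and no bond breaks outright. As drawn, from left to right, this step is a 1,3-dipolar cycloaddition of a nitrile imine to an alkene.

The first molecule, `[CH:5]#[N+:8][NH-:2]`, is a chain of three heavy atoms. C5 is the end carbon and bears one hydrogen. It is joined by a triple bond to N8, which has no hydrogen and carries the formal plus charge. N8 is joined by a single bond to N2, which bears one hydrogen and carries the formal minus charge. The second molecule, `C1CC([CH:9]=[CH2:6])C1`, is a vinyl group on a cyclobutane ring. C6 is the methylene end of the double bond and bears two hydrogens. C9 is the inner carbon, with one hydrogen and the ring carbon of the cyclobutane as its other neighbour.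

The pairing as drawn puts C5 on the methylene end C6, and N2 on C9, the carbon that bears the cyclobutane. C5-N8 drops to a double bond, and C6-C9 drops to a single bond. At the saddle point the reacting atoms C5, C6, C9, N2 and N8 form a ring of five atoms.

The product, `C1CC([C@@H:9]2[NH:2][N:8]=[CH:5][CH2:6]2)C1`, has a new five-membered ring with no formal charges left on it. C9 is now a stereocentre, drawn as one configuration, bearing hydrogen, N2, C6 and the untouched cyclobutane. N2 keeps its hydrogen, and C6 is now a methylene group in the ring.

Counted from the separated molecules: electronic energies, gas phase, geometries from B3LYP-D3(BJ)/def2-SVP throughout. +3.7 kcal/mol: by so much this step's barrier moves from B3LYP-D3(BJ)/def2-SVP, 3.6 kcal/mol, to ωB97M-V/def2-TZVP, 7.3 kcal/mol. In its class, 173 steps computed alike, the same change comes to +3.7 kcal/mol in the median and to between +3.0 kcal/mol and +5.3 kcal/mol in eight of ten: this step lies inside that span. For a next step of this class computed alike: add the class's median to the barrier at B3LYP-D3(BJ)/def2-SVP and allow for 1.6 kcal/mol: in eight of ten or more of these steps the sum lay that near the barrier at ωB97M-V/def2-TZVP. On this step itself 3.6 kcal/mol with the median added gives 7.3 kcal/mol, 0.0 kcal/mol from the 7.3 kcal/mol at ωB97M-V/def2-TZVP: within that allowance; taken as it is, the barrier at B3LYP-D3(BJ)/def2-SVP misses that at ωB97M-V/def2-TZVP by 3.7 kcal/mol; this step is itself among the 173 steps counted.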